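A: Start with the drawing: `CCO[C:8]1=[CH:9][C@H:4]([B:1]2OCCO2)[CH:5]=[CH:6]1>>CCO[C:8]1=[CH:6][C@@H:5]([B:1]2OCCO2)[CH:4]=[CH:9]1`. C4 is the saturated ring carbon; it carries the boron B1 of the boryl group and one hydrogen. Its ring neighbours are C9 and C5, and each of those bears one hydrogen. The ethoxy group sits on C8, which is bonded to both C9 and C6.

B: Which bonds have to change?

A: B1-C5 forms and B1-C4 breaks. C4-C9 rises to a double bond and C6-C8 rises to a double bond. C5-C6 drops to a single bond and C8-C9 drops to a single bond. The step drawn here, read from left to right, is a [1,5]-sigmatropic shift of a boryl group around a cyclopentadiene ring. The two sides of this step are mirror images of one molecule, which a drawing without stereo marks does not show: the step is degenerate.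

B: What did the blind forecast make of these structures?

A: The forecaster pictured a bridged transition state short of electrons. It reasoned that the oxygen lone pairs of the boryl group would partly fill the vacancy at boron and make the barrier taller. It thought the ethoxy group would enrich the ring and help that transition state. The forecaster judged that these two effects would balance in a single estimate for the barrier.

B: And the two ends of the step?

A: The forecaster reasoned that they were mirror images. It concluded that they should have identical electronic energies.

B: Then let us have the barrier.

A: The level is ωB97M-V/def2-TZVP//B3LYP-D3(BJ)/def2-SVP in the gas phase, the energies are given in electronic energy and a barrier is counted from the reactant at its lowest located minimum, unless something else is named. The calculation gives a barrier that comes to 17.3 kcal/mol above the reactant at its lowest located minimum, in electronic energy at ωB97M-V/def2-TZVP//B3LYP-D3(BJ)/def2-SVP in the gas phase. The blind forecast of 16.0 kcal/mol for the barrier in electronic energy above the reactant at its lowest located minimum at ωB97M-V/def2-TZVP//B3LYP-D3(BJ)/def2-SVP in the gas phase lies 1.3 kcal/mol under the calculated value and counts as a hit.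

B: That is the bare electronic energy. What do the other kinds of energy make of the same saddle point?

A: Zero-point energy comes in next, with a barrier that comes to 16.5 kcal/mol above the reactant at its lowest located minimum, in electronic energy with zero-point energy at ωB97M-V/def2-TZVP//B3LYP-D3(BJ)/def2-SVP in the gas phase. Enthalpy brings a barrier that comes to 16.1 kcal/mol above the reactant at its lowest located minimum, in enthalpy at ωB97M-V/def2-TZVP//B3LYP-D3(BJ)/def2-SVP in the gas phase. Harmonic free energy shows a barrier that comes to 17.7 kcal/mol above the reactant at its lowest located minimum, in free energy (harmonic, 1 atm) at ωB97M-V/def2-TZVP//B3LYP-D3(BJ)/def2-SVP in the gas phase. The other standard state has a barrier that comes to 17.7 kcal/mol above the reactant at its lowest located minimum, in free energy (harmonic, 1 M) at ωB97M-V/def2-TZVP//B3LYP-D3(BJ)/def2-SVP in the gas phase.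

B: And the soft vibrations?

A: Grimme's treatment gives each vibration an entropy between that of a harmonic oscillator and that of a free rotor, closer to the rotor the softer the vibration, while zero-point energy and enthalpy stay harmonic. Treated that way, the step shows a barrier that comes to 17.3 kcal/mol above the reactant at its lowest located minimum, in free energy (low modes after Grimme, 1 atm) at ωB97M-V/def2-TZVP//B3LYP-D3(BJ)/def2-SVP in the gas phase. The matching standard state gives a barrier that comes to 17.3 kcal/mol above the reactant at its lowest located minimum, in free energy (low modes after Grimme, 1 M) at ωB97M-V/def2-TZVP//B3LYP-D3(BJ)/def2-SVP in the gas phase.

B: All of these count from the reactant at its lowest located minimum. Which other starting point is there?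

A: The minimum at the reactant end of the path is one. Counted from there, the step has a barrier that comes to 13.4 kcal/mol above the minimum at the reactant end of the path, in electronic energy at ωB97M-V/def2-TZVP//B3LYP-D3(BJ)/def2-SVP in the gas phase.

B: Where does the step lead?

A: The step ends with a reaction energy that comes to 0.0 kcal/mol between the reactant and the product, each at its lowest located minimum, in electronic energy at ωB97M-V/def2-TZVP//B3LYP-D3(BJ)/def2-SVP in the gas phase. The blind forecast of 0.0 kcal/mol for the reaction energy in electronic energy between the reactant and the product, each at its lowest located minimum at ωB97M-V/def2-TZVP//B3LYP-D3(BJ)/def2-SVP in the gas phase is exactly the calculated value and counts as a hit. The path has a reaction energy that comes to -2.9 kcal/mol between the minima at the two ends of the path, in electronic energy at ωB97M-V/def2-TZVP//B3LYP-D3(BJ)/def2-SVP in the gas phase. The calculation also holds a reaction energy that comes to -2.8 kcal/mol between the minima at the two ends of the path, in electronic energy at B3LYP-D3(BJ)/def2-SVP in the gas phase.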